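Let us put the two molecules on the board and read what is drawn. In `O=[N+]([O-])/[CH:1]=[CH:8]/[CH:5]=[CH2:9]` the nitro group sits on C1, one end of a chain of four carbons, and the other end, C9, is a methylene end. In `FC[CH:2]=[O:4]` the fluoromethyl group sits on C2, the carbon of the carbonyl, and O4 is the carbonyl oxygen. The nitro group stands right on a reacting atom, and so does the fluoromethyl group.

Two ends meet two ends, so a ring of six atoms can close in two ways. One way is `O=[N+]([O-])/[CH:1]=[CH:8]/[CH:5]=[CH2:9].FC[CH:2]=[O:4]>>O=[N+]([O-])[C@@H:1]1[CH:8]=[CH:5][CH2:9][C@H:2](CF)[O:4]1`: C9-C2 forms and C1-O4 forms, and this pairing goes by the name meta. The other way is `O=[N+]([O-])/[CH:1]=[CH:8]/[CH:5]=[CH2:9].FC[CH:2]=[O:4]>>O=[N+]([O-])[C@H:1]1[CH:8]=[CH:5][CH2:9][O:4][C@H:2]1CF`: C1-C2 forms and C9-O4 forms, and this pairing goes by the name ortho. Either way C2-O4, C1-C8 and C5-C9 drop to single bonds and C8-C5 rises to a double bond. Each pairing comes in two forms, endo and exo, with the same bonds on both. That makes four paths from the same two molecules: endo meta, endo ortho, exo ortho and exo meta.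

Before any number, we ask what a blind forecast would say. The forecaster reasoned that the electronics would decide the pairing. It reasoned that the nitro group would pull electron density out of the chain and leave C9 as the electrophilic end. It thought that C1 would hold negative charge next to the nitro group. It thought that O4 would be the electron-rich end of the aldehyde and C2 the electrophilic end. The forecaster judged that the ortho pairing would match these polarities and that the meta pairing would be mismatched and higher in energy. The forecaster expected that exo would lie somewhat below endo in each pairing, and that the gap between the pairings would be the larger one.

Unless something else is named, barriers are counted from the separated molecules and given in electronic energy, in the gas phase, at ωB97M-V/def2-TZVP//B3LYP-D3(BJ)/def2-SVP. For the four paths, the blind forecast that the barriers would rise in the order the exo ortho path, the endo ortho path, the exo meta path and the endo meta path does not hold: in rising order of the barrier in electronic energy above the separated molecules at ωB97M-V/def2-TZVP//B3LYP-D3(BJ)/def2-SVP in the gas phase: the exo ortho path, 22.3 kcal/mol, and the endo ortho path, 23.0 kcal/mol, about the same; the endo meta path, 24.9 kcal/mol; the exo meta path, 26.8 kcal/mol.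

Now we walk each path to its saddle point and look at the two new bonds. The bond orders are of Wiberg's kind, in the IAO basis, at B3LYP-D3(BJ)/def2-SVP. Take the endo meta path: the optimised structure has 2.00 Å for C9-C2 and 2.02 Å for C1-O4 at the transition state of the endo meta path. On that same structure, C9-C2 stands at 49% of its change in bond order, and C1-O4 stands at 34% of its change in bond order. The transition state of the endo meta path is central.

Turning to the endo ortho path, we find 2.09 Å for C1-C2 and 1.98 Å for C9-O4 at the transition state of the endo ortho path. Here C1-C2 stands at 43% of its change in bond order, and C9-O4 stands at 39% of its change in bond order. The transition state of the endo ortho path is central.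

The exo ortho saddle point shows 2.18 Å for C1-C2 and 1.95 Å for C9-O4 at the transition state of the exo ortho path. On this structure, C1-C2 stands at 37% of its change in bond order, and C9-O4 stands at 41% of its change in bond order. C9-O4 and C1-C2 are about equally far along at the transition state of the exo ortho path, and the transition state of the exo ortho path is early.

The exo meta path remains, with 2.02 Å for C9-C2 and 2.01 Å for C1-O4 at the transition state of the exo meta path. Here C9-C2 stands at 47% of its change in bond order, and C1-O4 stands at 33% of its change in bond order. The transition state of the exo meta path is central.

Where does that leave the two ortho barriers? In the calculation, the barrier in electronic energy above the separated molecules at ωB97M-V/def2-TZVP//B3LYP-D3(BJ)/def2-SVP in the gas phase of the endo ortho path and that of the exo ortho path lie 0.7 kcal/mol apart, which counts as about the same. The exo ortho path and the endo ortho path lie too close to name a winner. Next we set the meta paths beside the exo ortho path. The barrier in electronic energy above the separated molecules at ωB97M-V/def2-TZVP//B3LYP-D3(BJ)/def2-SVP in the gas phase of the endo meta path lies 2.6 kcal/mol above that of the exo ortho path. The barrier in electronic energy above the separated molecules at ωB97M-V/def2-TZVP//B3LYP-D3(BJ)/def2-SVP in the gas phase of the exo meta path lies 4.5 kcal/mol above that of the exo ortho path.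

One question remains, and it concerns the products, such as `O=[N+]([O-])[C@@H]1C=CC[C@H](CF)O1` on the endo meta path and `O=[N+]([O-])[C@H]1C=CCO[C@H]1CF` on the endo ortho path, each a ring of six atoms. In the calculation, in rising order of the reaction energy in electronic energy between the separate, relaxed molecules of the two sides at ωB97M-V/def2-TZVP//B3LYP-D3(BJ)/def2-SVP in the gas phase: the exo meta path, -34.0 kcal/mol; the endo meta path, -31.7 kcal/mol; the endo ortho path, -27.8 kcal/mol, and the exo ortho path, -27.4 kcal/mol, about the same. Does the reaction energy go along with the barrier here?

Among the four paths, in every pair that differs in both, the lower barrier in electronic energy above the separated molecules at ωB97M-V/def2-TZVP//B3LYP-D3(BJ)/def2-SVP in the gas phase goes with the higher reaction energy between the separate, relaxed molecules of the two sides.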